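What does the barrier of this step come to at each level of theory?

In `c1ccc([C:3](=[O:1])[N-:9][N+:6]#[C:4]c2cccnc2)cc1>>c1ccc(-[c:3]2[o:1][c:4](-c3cccnc3)[n:6][n:9]2)cc1` the one bond that has to be made is C4-O1, and no bond has to be broken. Let us read the left side patiently. O1 is the carbonyl oxygen on C3, and C3 also carries the phenyl ring. C3 is bonded to N9, which bears a formal minus charge. N9 is bonded to N6, which bears a formal plus charge, and N6 is joined by a triple bond to C4, the carbon that carries the pyridine ring. The chain O1, C3, N9, N6, C4 has five atoms, so joining its two ends gives a five-membered ring. Drawn with alternating bonds, that ring needs three further changes: C3-O1 drops to a single bond, N9-C3 rises to a double bond, and C4-N6 goes from a triple to a double bond. The formal charges are gone on the right side.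

The step drawn here, read from left to right, is a ring closure of an N-acyl nitrile imine to a 1,3,4-oxadiazole.

The saddle point and the minima on both sides were optimised at B3LYP-D3(BJ)/def2-SVP, and each other level is a single point on those geometries. For the energies, the level is B3LYP-D3(BJ)/def2-SVP in the gas phase and the energies are given in electronic energy, unless something else is named; a barrier is counted from the reactant at its lowest located minimum. How high is the barrier to this closure, and what energy separates the two sides? The calculation gives a barrier of 6.1 kcal/mol in electronic energy above the reactant at its lowest located minimum at B3LYP-D3(BJ)/def2-SVP in the gas phase. The reaction itself comes out with a -32.7 kcal/mol reaction energy in electronic energy between the separate, relaxed molecules of the two sides at B3LYP-D3(BJ)/def2-SVP in the gas phase.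

Now let us keep the functional and swap the basis set. What do the two quantities come to then? On those same geometries the answer is a barrier of 6.1 kcal/mol in electronic energy above the reactant at its lowest located minimum at B3LYP-D3(BJ)/def2-TZVP//B3LYP-D3(BJ)/def2-SVP in the gas phase. For the reaction there is a -31.9 kcal/mol reaction energy in electronic energy between the separate, relaxed molecules of the two sides at B3LYP-D3(BJ)/def2-TZVP//B3LYP-D3(BJ)/def2-SVP in the gas phase. Set against B3LYP-D3(BJ)/def2-SVP, B3LYP-D3(BJ)/def2-TZVP//B3LYP-D3(BJ)/def2-SVP moves the barrier, counted from the reactant at its lowest located minimum, by 0.1 kcal/mol, which counts as about the same, both in electronic energy in the gas phase.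

Next, let us swap the functional while keeping that basis set. What stands there? This time we have a barrier of 8.1 kcal/mol in electronic energy above the reactant at its lowest located minimum at M06-2X/def2-TZVP//B3LYP-D3(BJ)/def2-SVP in the gas phase. Its figure for the reaction is a -38.3 kcal/mol reaction energy in electronic energy between the separate, relaxed molecules of the two sides at M06-2X/def2-TZVP//B3LYP-D3(BJ)/def2-SVP in the gas phase. Set against B3LYP-D3(BJ)/def2-SVP, M06-2X/def2-TZVP//B3LYP-D3(BJ)/def2-SVP raises the barrier, counted from the reactant at its lowest located minimum, by 2.0 kcal/mol, both in electronic energy in the gas phase.

One further functional remains, and it returns to the original basis set. What does it give? Here the calculation arrives at a barrier of 6.8 kcal/mol in electronic energy above the reactant at its lowest located minimum at ωB97X-D/def2-SVP//B3LYP-D3(BJ)/def2-SVP in the gas phase. The reaction stands at a -38.6 kcal/mol reaction energy in electronic energy between the separate, relaxed molecules of the two sides at ωB97X-D/def2-SVP//B3LYP-D3(BJ)/def2-SVP in the gas phase. Set against B3LYP-D3(BJ)/def2-SVP, ωB97X-D/def2-SVP//B3LYP-D3(BJ)/def2-SVP moves the barrier, counted from the reactant at its lowest located minimum, by 0.7 kcal/mol, which counts as about the same, both in electronic energy in the gas phase.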